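Groups next to the metal first, and here is the whole step: `O=S(=O)(c1cc[c:1]([I:2])cc1)C1(c2ccccc2)CCCCC1.[Cu:3]<-1([N:4]2CCCC2=O)<-[n]2ccccc2-c2[n]1cccc2>>[Cu:3]<-1([c:1]2ccc(cc2)S(=O)(C2(c3ccccc3)CCCCC2)=O)(<-[n]2ccccc2-c2[n]1cccc2)([N:4]1CCCC1=O)[I:2]`

At the start Cu3 bears bipyridine and a deprotonated pyrrolidinone. The neural network potential OrbMol v2 supplied both energies and geometries. Cu3 holds the bipyridine through the nitrogens of its pyridine rings, which are joined carbon to carbon. It holds the pyrrolidinone through N4, the ring nitrogen bonded to the carbonyl carbon. The partner is an aryl iodide: a benzene ring with I2 on C1 and a sulfonyl group para to C1. The sulfur of that group also carries a cyclohexane ring carbon, and this same carbon bears a phenyl group.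

The change drawn is an oxidative addition of an aryl halide to a neutral copper complex. As the drawing has it, Cu3-C1 and Cu3-I2 form while C1-I2 breaks. In the end drawing, Cu3 holds C1, I2, N4 and the bipyridine nitrogens, while the sulfonyl group, the cyclohexane ring and the phenyl group ride along on the aryl ring untouched.

The drawing leaves some things open. Where does the aryl iodide sit at the start, relative to Cu3? The aryl halide is not yet bound to Cu3 at the start, and its approach is part of the climb. Do the partners begin as separate molecules, or as a single unit? At the start the two drawn molecules form one complex. And what spin state goes with this copper centre? All three points were computed with paired spins, as a singlet.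

Now the shape at the three points, beginning with the carbon-iodine link on the aryl ring. C1-I2 moves from 2.09 Å in the reactant form to 2.41 Å at the saddle point and to 3.02 Å in the product form. What about the new contacts on the metal? At the saddle point Cu3-C1 is 2.04 Å, in the product form 1.90 Å. Cu3-I2 is 2.52 Å at the saddle and 2.48 Å in the product form. How does the geometry around Cu3 look as the aryl carbon and the iodine part? At the saddle point the angle C1-Cu3-I2 is 63°, in the product form 86°. At the saddle point the angle N4-Cu3-C1 is 98°, in the product form 86°. And what happens to the pyrrolidinone nitrogen, which stays on the metal throughout? Cu3-N4 is 1.98 Å at the saddle and 1.90 Å in the product form.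

On to the energies. OrbMol v2 imitates ωB97M-V/def2-TZVPD, and a small network trained at that level on like steps corrected the electronic energies. The electronic energies hold no zero-point energy. Gas-phase electronic energy is meant, measured from the starting form.

The top of the climb is a saddle point 21.4 kcal/mol above the start. A single conformer and arrangement of the partners was followed, and a lower one is not ruled out. And where does the step finish? The end lies 17.5 kcal/mol above the start. The product form then faces a barrier that comes to 3.9 kcal/mol for the way back. One nitrogen of the chelating ligand is held only loosely by copper once this step has ended.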